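The ring in which the bonds change has five atoms at the saddle point of `Clc1cccc([C:2]#[N+:8][O-:3])c1.C1CC1[C:6]#[CH:5]>>Clc1cccc(-[c:2]2[n:8][o:3][cH:5][c:6]2C2CC2)c1`: C2, N8 and O3 from `[O-:3][N+:8]#[C:2]c1cccc(Cl)c1`, C6 and C5 from `[CH:5]#[C:6]C1CC1`. C2-C6 and O3-C5 are the two new bonds, and with them the ring of `Clc1cccc(-[c:2]2[n:8][o:3][cH:5][c:6]2C2CC2)c1` closes. The chlorophenyl group stays on C2 and the cyclopropyl group on C6, while C5 keeps its hydrogen. The step drawn here, read from left to right, is a 1,3-dipolar cycloaddition of a nitrile oxide to an alkyne.

What has to be known before anyone quotes a barrier? To begin with, where the structures come from. The saddle point and the minima on both sides were optimised at B3LYP-D3(BJ)/def2-SVP, and every other level here is a single-point energy on those geometries. How high is the barrier, and how far does the number differ from one level to another? And what does the reaction energy come to at each? Energies are given in electronic energy at B3LYP-D3(BJ)/def2-SVP in the gas phase and a barrier is counted from the separated molecules, unless something else is named.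

The differences come ahead of the values. What does another basis set bring, with the dispersion term left off? With B3LYP-D3(BJ)/def2-SVP as the reference, B3LYP/6-31G(d)//B3LYP-D3(BJ)/def2-SVP gives a barrier, counted from the separated molecules, that is 6.2 kcal/mol higher, in electronic energy in the gas phase. And with that basis set, the dispersion term kept? With B3LYP-D3(BJ)/def2-SVP as the reference, B3LYP-D3(BJ)/6-31G(d)//B3LYP-D3(BJ)/def2-SVP gives a barrier, counted from the separated molecules, that is 1.9 kcal/mol lower, in electronic energy in the gas phase. What if the basis set stays and another functional takes the place of the one in use? With B3LYP-D3(BJ)/def2-SVP as the reference, PBE0-D3(BJ)/def2-SVP//B3LYP-D3(BJ)/def2-SVP moves the barrier, counted from the separated molecules, by no more than 0.4 kcal/mol, in electronic energy in the gas phase: the two values count as about the same. Then what of a level that differs in functional and basis set at once? With B3LYP-D3(BJ)/def2-SVP as the reference, ωB97X-D/6-311+G(d,p)//B3LYP-D3(BJ)/def2-SVP gives a barrier, counted from the separated molecules, that is 4.7 kcal/mol higher, in electronic energy in the gas phase.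

A difference still leaves the value itself open. What is the height at the level of the geometry? The calculation has an 11.3 kcal/mol barrier above the separated molecules, in electronic energy at B3LYP-D3(BJ)/def2-SVP in the gas phase. The same saddle point, with the levels taken in the same order, carries a 17.5 kcal/mol barrier above the separated molecules, in electronic energy at B3LYP/6-31G(d)//B3LYP-D3(BJ)/def2-SVP in the gas phase. Next in the order comes a 9.4 kcal/mol barrier above the separated molecules, in electronic energy at B3LYP-D3(BJ)/6-31G(d)//B3LYP-D3(BJ)/def2-SVP in the gas phase. Then stands an 11.7 kcal/mol barrier above the separated molecules, in electronic energy at PBE0-D3(BJ)/def2-SVP//B3LYP-D3(BJ)/def2-SVP in the gas phase. The remaining value is a 16.0 kcal/mol barrier above the separated molecules, in electronic energy at ωB97X-D/6-311+G(d,p)//B3LYP-D3(BJ)/def2-SVP in the gas phase.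

One question is left: what separates the two sides of the step once the ring has closed? The step has a reaction energy of -79.6 kcal/mol between the separate, relaxed molecules of the two sides, in electronic energy at B3LYP-D3(BJ)/def2-SVP in the gas phase. In the same order, next comes a reaction energy of -75.8 kcal/mol between the separate, relaxed molecules of the two sides, in electronic energy at B3LYP/6-31G(d)//B3LYP-D3(BJ)/def2-SVP in the gas phase. Then comes a reaction energy of -83.6 kcal/mol between the separate, relaxed molecules of the two sides, in electronic energy at B3LYP-D3(BJ)/6-31G(d)//B3LYP-D3(BJ)/def2-SVP in the gas phase. The fourth value is a reaction energy of -87.5 kcal/mol between the separate, relaxed molecules of the two sides, in electronic energy at PBE0-D3(BJ)/def2-SVP//B3LYP-D3(BJ)/def2-SVP in the gas phase. The fifth is a reaction energy of -81.1 kcal/mol between the separate, relaxed molecules of the two sides, in electronic energy at ωB97X-D/6-311+G(d,p)//B3LYP-D3(BJ)/def2-SVP in the gas phase.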